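Bonds to track in `O=S(c1cc(cc(c1)Cl)Cl)(c1c2c(n(c1)[CH2:5]CN)nccc2)=O.O=C1c2c(cccc2)C(=O)[N:9]1[O:3]>>c1(Cl)cc(cc(c1)Cl)S(=O)(c1cn(c2ncccc21)[CH:5]CN)=O.C1(c2ccccc2C([N:9]1[OH:3])=O)=O`: C5-H5 and H5-O3. C5-H5 breaks and H5-O3 forms, so H5 goes from carbon C5 to oxygen O3. The reaction is a hydrogen atom transfer to the phthalimide N-oxyl radical.

What sits around C5? In the substrate, C5 carries the aminomethyl group and is bonded to a ring nitrogen. That nitrogen belongs to a five-membered ring fused to a six-membered ring holding a second nitrogen. The five-membered ring bears a sulfonyl group on one of its carbons, and the sulfonyl group links on to a phenyl ring with two chlorines. In the drawn product, C5 is a radical centre with one hydrogen.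

Now the other partner. In the phthalimide oxyl, O3 is the radical oxygen on N9, and N9 stands between two carbonyl groups in a five-membered ring fused to a benzene ring.

How long are the two bonds at the saddle point, and how do they compare with their lengths on either side? The substrate carries C5-H5 measuring 1.09 Å at the start of the path. The computed saddle point has an H5-O3 distance of 1.20 Å and C5-H5 at 1.34 Å. The product side shows H5-O3 at 0.98 Å at the path's end.

What about N9-O3, drawn as a single bond on both sides? The computed structures give N9-O3 of length 1.25 Å at the path's reactant end, N9-O3 at 1.33 Å in the transition structure and N9-O3 at 1.36 Å in the path's last minimum.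

On to the energies: gas-phase electronic energy is meant, counted from the complex of both partners. The origin of geometries and energies is a neural network potential, OrbMol v2. The potential was trained to match ωB97M-V with def2-TZVPD. A small network taught on like steps at the potential's target DFT level adjusted the electronic energies and left the geometries unchanged.

How high is the barrier? The calculation puts it at a barrier that comes to 25.3 kcal/mol. And where does the step finish? Its energy balance comes out as an energy of reaction of 15.0 kcal/mol from the first minimum to the last, where the products stay together as one complex. One conformer and arrangement of the partners was followed, and a lower one may exist. The electronic energies hold no zero-point energy, and a hydrogen moves in this step.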